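At the reactant end of the path, before any bond has started to change, there are two molecules, `COC(OC)[C:1](=[O:5])[CH:3]=[C:10]=[O:6]` and `[CH2:7]=[O:9]`, and the other end of the path holds one, `COC(OC)[C:1]1=[CH:3][C:10](=[O:6])[O:9][CH2:7][O:5]1`. The step drawn here, read from left to right, is a [4+2] cycloaddition of an alpha-oxoketene with a carbonyl compound to a 1,3-dioxin-4-one.

Take the ketene atom by atom. C1 is a ketone carbon, double-bonded to O5. It is joined on one side to C3 and on the other to a dimethoxymethyl group, a carbon that carries one hydrogen and two methoxy groups. C3 bears one hydrogen and is double-bonded to C10. C10 is the central carbon of the ketene, double-bonded to C3 on one side and to O6 on the other, and it bears no hydrogen. O5, C1, C3 and C10 make a chain of four atoms, with O6 attached to C10 at its end. The other molecule is formaldehyde: C7 carries two hydrogens and is double-bonded to O9.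

What has to happen can be read off the drawings. Two bonds form. The ketone oxygen O5 joins the formaldehyde carbon C7, and O5-C7 is a new bond. The formaldehyde oxygen O9 joins the ketene carbon C10, and C10-O9 is a new bond. These two links tie the chain and the formaldehyde into a ring. In the drawing, C7-O9 drops to a single bond, O5-C1 drops to a single bond, and C3-C10 drops to a single bond. C1-C3 rises to a double bond.

The product has one six-membered ring. Going round it, one meets C1, C3, C10, O9, C7 and O5, then C1 again. C10 is now the carbonyl carbon of a cyclic ester, bonded to O6, O9 and C3. C7 stands between O5 and O9 and keeps its two hydrogens. C3 keeps its one hydrogen. C1 is bonded to O5 and C3 and bears the dimethoxymethyl group, which is drawn alike on both sides.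

Counted from the complex of the two partners, the energies are electronic, at B3LYP-D3(BJ)/def2-SVP in the gas phase; how far a bond has come is measured by the share made of its change in Wiberg bond order from end to end of the path. The barrier comes to 5.8 kcal/mol, the reaction energy to -27.2 kcal/mol. At the saddle point O5-C7 measures 2.14 Å (bond order 0.20) and C10-O9 measures 2.13 Å (bond order 0.18). The 179 steps of its class, computed alike, have a median of 23% for how far the two forming bonds have come at the saddle point, and eight of ten lie between 17% and 31%; here it is 18% on the mean: this step lies at the lower edge of that span, within a point of its end. Up to a reaction energy of -23.6 kcal/mol, their median, these steps make up the more downhill half, with saddle points at a median of 21%; the other half at 26%: in this class the bonds have come less far at the saddle points of the more downhill steps; this step is of the more downhill half. The 167 classes computed alike, cut in three by their median reaction energies: in the most downhill third (-107.9 kcal/mol to -35.0 kcal/mol) the classes' saddle points lie at a median of 26%, in the middle third at 39%, in the third at the uphill end (-7.8 kcal/mol to +38.4 kcal/mol) at 51%; this step's class, at -23.6 kcal/mol, is of the middle third; for related steps textbooks know this direction, the more downhill the earlier the saddle point, as the Hammond postulate. In this step's class the bonds have come within 8 points of the class's median in eight of ten or more of the steps: so much to allow for on a next step of the class; less far the more downhill that next step is.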